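`CC(=O)[C:4]1=[C:10](C(C)(C)C)[O:7][C:1](=[O:2])[C:9]1=[O:5]>>CC(=O)[C:4]([C:10](C(C)(C)C)=[O:7])=[C:9]=[O:5].[C-:1]#[O+:2]`

`CC(C)(C)[C:10]1=[C:4](C(=O)C(F)(F)F)[C:9](=[O:5])[C:1](=[O:2])[O:7]1>>CC(C)(C)[C:10]([C:4](C(=O)C(F)(F)F)=[C:9]=[O:5])=[O:7].[C-:1]#[O+:2]`

One class holds both reactions shown: taken from left to right as drawn, either one is a loss of carbon monoxide from a furan-2,3-dione to an alpha-oxoketene.

The one change between the two structures sits in the group on C4: the acetyl member carries an acetyl group there, and the trifluoroacetyl member carries a trifluoroacetyl group, with three fluorine atoms in place of the three hydrogens of the methyl end. On the left-hand side of each reaction stands a single molecule, a five-membered ring of four carbons and one oxygen. Around the ring the atoms run C4, C10, O7, C1, C9 and back to C4; C1 carries O2 as a carbonyl oxygen, C9 carries O5 in the same way, and C10 carries a tert-butyl group. The right-hand side holds two molecules: an open-chain alpha-oxoketene and carbon monoxide. The bond changes read alike for both reactions. O7-C1 is gone, and C1-C9 is gone. No bond joins a new pair of atoms. C1-O2 rises to a triple bond in carbon monoxide. O7-C10 rises to a double bond. C9-C4 rises to a double bond, giving the ketene unit of C4, C9 and O5. C4-C10 drops to a single bond. The changed group stands on C4 on both sides. C4 is itself an atom whose bonds change, and it is next to C9, one end of the broken C1-C9. The carbonyl carbon of the group is bonded directly to C4, and the methyl or trifluoromethyl end lies one carbon further off.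

The reaction energies compared are electronic ones, for the gas phase; one definition serves both members: right-hand side less left-hand side, taken between the separate, relaxed molecules of the two sides; the structures of reactants and products were optimised once, at B3LYP-D3(BJ)/def2-SVP, and both levels use them; which member has the lower, that is the more negative, reaction energy is said only for differences above 1.0 kcal/mol.

The reaction energies at M06-2X/def2-TZVP are 12.1 kcal/mol (the acetyl member) and 11.3 kcal/mol (the trifluoroacetyl member); the two differ by 0.8 kcal/mol: too close to call.

For the reaction energy at ωB97M-V/def2-TZVP the calculation returns 12.4 kcal/mol for the acetyl member and 11.1 kcal/mol for the trifluoroacetyl member: the trifluoroacetyl member is lower in reaction energy by 1.3 kcal/mol.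

Run the trifluoroacetyl member's reaction forwards and the acetyl member's backwards, on paper: the energy of that exchange is the trifluoroacetyl member's reaction energy less the acetyl member's.

The acetyl member's reaction energy shifts by +0.3 kcal/mol between M06-2X/def2-TZVP and ωB97M-V/def2-TZVP; the trifluoroacetyl member's shifts by -0.2 kcal/mol; the difference reads -0.8 kcal/mol at M06-2X/def2-TZVP and -1.3 kcal/mol at ωB97M-V/def2-TZVP and so changes by 0.5 kcal/mol.

Within the class (345 counted pairs from 238 reactions), a pair's difference changes by a median of 0.2 kcal/mol, against 0.6 kcal/mol for a reaction energy alone, both as sizes; in eight pairs out of ten the change is 0.7 kcal/mol or less; a lower member is named at M06-2X/def2-TZVP in 197 pairs; at ωB97M-V/def2-TZVP that member stays lower in 184, gives way in none, and the call is too close in 13; this pair was itself counted.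

Given a further pair from this class, estimate the difference at ωB97M-V/def2-TZVP by the one at M06-2X/def2-TZVP; eight times out of ten the two lie within 0.7 kcal/mol; of the 197 ranked pairs the ranking survives in 184; the 0.2 kcal/mol of a difference compares with 0.6 kcal/mol for a reaction energy on its own: at least double; agreement between the two settings is counted; the accuracy of either level is a separate matter.

In this pair the difference changes by 0.5 kcal/mol, within the rule's 0.7 kcal/mol; at M06-2X/def2-TZVP no lower member can be named, while at ωB97M-V/def2-TZVP the trifluoroacetyl member lies lower.

How often such an estimate holds was counted on some computed cases of the class; for further cases it may hold less often.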